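We have two molecules on the board, the dipole `C=C/[CH:3]=[N+:6](/C)[CH2-:5]` and the alkene `C/[CH:7]=[CH:4]/CC#N`, and we begin with what sits on each reacting atom. In the dipole, C3 carries a vinyl group, N6 carries a methyl group, and C5 is a bare methylene end. In the alkene, C7 carries a methyl group and C4 carries a cyanomethyl group, with the cyano group one methylene away from C4. Both ends of the dipole can reach both ends of the alkene, and that gives us a fork.

One way joins C3 to C7 and C5 to C4: `C=C/[CH:3]=[N+:6](/C)[CH2-:5].C/[CH:7]=[CH:4]/CC#N>>C=C[C@@H:3]1[N:6](C)[CH2:5][C@@H:4](CC#N)[C@@H:7]1C`. Two bonds form, C3-C7 and C5-C4, and the reacting atoms make a ring of five atoms at the transition state. C7-C4 drops to a single bond and C3-N6 drops to a single bond. The other way swaps the pairing: `C=C/[CH:3]=[N+:6](/C)[CH2-:5].C/[CH:7]=[CH:4]/CC#N>>C=C[C@@H:3]1[N:6](C)[CH2:5][C@H:7](C)[C@H:4]1CC#N`. Here the new bonds are C3-C4 and C5-C7. Each pairing comes in two forms with the same bonds, and the names tell them apart. With C3-C7 and C5-C4, path 2 is exo and path 1 is endo. With C3-C4 and C5-C7, path 4 is exo and path 3 is endo.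

What would one say from these drawings alone? The forecaster reasoned that a methylene would insulate the cyano group from the alkene. It judged that the size of the groups at the forming bonds would then decide the pairing. It thought that C3 against C4 would put the larger groups of both molecules into one forming bond. The forecaster expected that paths 3 and 4 would lie above paths 1 and 2. It expected that exo would sit slightly below endo within each pairing, with no conjugated acceptor on the alkene to reward endo. It reasoned that the exo approach would relieve contact with the nitrogen methyl group. The forecaster expected that the barriers would rise from path 2 through path 1 and path 4 to path 3.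

Energies are given in electronic energy at ωB97M-V/def2-TZVP//B3LYP-D3(BJ)/def2-SVP in the gas phase and a barrier is counted from the separated molecules, unless something else is named. On the four barriers: the blind forecast that the barriers would rise in the order path 2, path 1, path 4 and path 3 does not hold: in rising order of the barrier in electronic energy above the separated molecules at ωB97M-V/def2-TZVP//B3LYP-D3(BJ)/def2-SVP in the gas phase: path 4, 1.7 kcal/mol; path 3, 3.3 kcal/mol, and path 1, 3.4 kcal/mol, and path 2, 3.5 kcal/mol, about the same.

Now we walk each path to its transition state and ask how far the new bonds have come. The bond orders are of Wiberg's kind, in the IAO basis, at B3LYP-D3(BJ)/def2-SVP. Take path 2. C3-C7 has covered 24% of the way to its product bond order at the transition state of path 2, and C5-C4 has covered 35% of the way to its product bond order. The two forming bonds have made 30% of their change in bond order on average.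

On to path 1, the endo form of this pairing. C3-C7 has covered 26% of the way to its product bond order at the transition state of path 1, and C5-C4 has covered 31% of the way to its product bond order. The two forming bonds have made 28% of their change in bond order on average.

Now the other pairing, with path 4 as its exo form. C3-C4 has covered 24% of the way to its product bond order at the transition state of path 4, and C5-C7 has covered 35% of the way to its product bond order. The two forming bonds have made 29% of their change in bond order on average.

Path 3, the endo form, remains. C3-C4 has covered 20% of the way to its product bond order at the transition state of path 3, and C5-C7 has covered 33% of the way to its product bond order. The two forming bonds have made 27% of their change in bond order on average.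

Where on the way do these saddle points stand? The transition state is early in all four paths.

Now we turn to the two paths of the C3-C4 and C5-C7 pairing. Path 4 is favoured over path 3, of the paths computed. For the size of that gap, the barrier in electronic energy above the separated molecules at ωB97M-V/def2-TZVP//B3LYP-D3(BJ)/def2-SVP in the gas phase of path 3 lies 1.6 kcal/mol above that of path 4. We can also set path 4 beside the other pairing. Against path 1, the barrier in electronic energy above the separated molecules at ωB97M-V/def2-TZVP//B3LYP-D3(BJ)/def2-SVP in the gas phase of path 1 lies 1.7 kcal/mol above that of path 4. Beside path 2, the barrier in electronic energy above the separated molecules at ωB97M-V/def2-TZVP//B3LYP-D3(BJ)/def2-SVP in the gas phase of path 4 lies 1.8 kcal/mol below that of path 2. Across the series we have a range of 1.8 kcal/mol between the lowest and the highest value of the barrier in electronic energy above the separated molecules at ωB97M-V/def2-TZVP//B3LYP-D3(BJ)/def2-SVP in the gas phase in the series.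

How evenly do the two new bonds move at each saddle point? In rising order of the synchronicity at the transition state: path 3, 0.76; path 2, 0.82, and path 4, 0.82, about the same; path 1, 0.91.

Then we look at the product side of each path, where the new ring stands closed. Path 2 comes to a reaction energy on path 2 of -67.3 kcal/mol in electronic energy between the separate, relaxed molecules of the two sides at ωB97M-V/def2-TZVP//B3LYP-D3(BJ)/def2-SVP in the gas phase. Path 1 shows a reaction energy on path 1 of -70.2 kcal/mol in electronic energy between the separate, relaxed molecules of the two sides at ωB97M-V/def2-TZVP//B3LYP-D3(BJ)/def2-SVP in the gas phase. Path 4 has a reaction energy on path 4 of -69.4 kcal/mol in electronic energy between the separate, relaxed molecules of the two sides at ωB97M-V/def2-TZVP//B3LYP-D3(BJ)/def2-SVP in the gas phase. Path 3 comes to a reaction energy on path 3 of -68.7 kcal/mol in electronic energy between the separate, relaxed molecules of the two sides at ωB97M-V/def2-TZVP//B3LYP-D3(BJ)/def2-SVP in the gas phase.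

We close the board with the barriers from the geometry's own method. Path 2 shows a -1.0 kcal/mol barrier in electronic energy above the separated molecules at B3LYP-D3(BJ)/def2-SVP in the gas phase on path 2. Path 1 shows a 0.5 kcal/mol barrier in electronic energy above the separated molecules at B3LYP-D3(BJ)/def2-SVP in the gas phase on path 1. Path 4 has a -1.6 kcal/mol barrier in electronic energy above the separated molecules at B3LYP-D3(BJ)/def2-SVP in the gas phase on path 4. Path 3 has a -0.6 kcal/mol barrier in electronic energy above the separated molecules at B3LYP-D3(BJ)/def2-SVP in the gas phase on path 3.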